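Which bonds have to be made and broken in `COC(=O)C[C:1]#[N+:5][N-:9]/[C:7](OC)=[N:3]/C>>COC(=O)C[c:1]1[n:3](C)[c:7](OC)[n:9][n:5]1`?

As drawn, from left to right, this step is a ring closure of an N-imidoyl nitrile imine to a 4H-1,2,4-triazole.

What is the molecule on the left? It is an open chain with two formal charges, a positive one on N5 and a negative one on N9. C1 and N3 are the two atoms that the new bond has to join, and as drawn they stand at the two ends of the labelled chain.

What sits at those ends? C1 carries a methylene group, and that methylene group bears the ester group. N3 carries a methyl group. C7, the carbon of the double bond to N3, carries a methoxy group.

What is the molecule on the right? It is an uncharged five-membered ring that holds all five labelled atoms.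

Which bond is new on the product side? C1-N3 forms, and this new bond closes the ring.

Which bonds are gone? The drawing shows none: the step breaks no bond, and each bond of the reactant has its counterpart in the product.

What becomes of the bond orders as drawn? C1-N5 is a triple bond in the reactant and drops to a double bond. N9-C7 is a single bond in the reactant and rises to a double bond. C7-N3 drops to a single bond.

Throughout this class one molecule becomes another; both reaction energies are differences between the reactant and the product, each at its lowest located minimum, product side less reactant side; the level is B3LYP-D3(BJ)/def2-SVP in the gas phase, for geometries and harmonic frequencies too. A correction of +2.4 kcal/mol leads from this step's reaction energy of -56.2 kcal/mol in electronic energy to -53.8 kcal/mol with zero-point energy. The correction is a change in zero-point energy, the energy that every vibration keeps even at absolute zero: as many molecules leave as entered, and what changes is how stiff the vibrations are. Taking every class together, over 17,607 computed steps in which one molecule becomes another, none larger than 26 non-hydrogen atoms, the corrections have their median at 0.0 kcal/mol; -0.9 kcal/mol to +1.9 kcal/mol holds four in five; where no class is known, the rule by the count of molecules adds nothing to the electronic reaction energy; keep a margin of 1.9 kcal/mol. Counting this class alone, 65 steps give a median correction of +2.4 kcal/mol, four in five between +2.1 kcal/mol and +2.7 kcal/mol; this step's own correction lies inside that range. The class's own rule puts the reaction energy with zero-point energy of a further step of the class at its electronic reaction energy plus 2.4 kcal/mol, margin 0.3 kcal/mol, and at least four in five of the counted corrections lie that near the median; the two margins come from how far the corrections scatter; the error of the level itself is in neither. Worked on this step, the rule by the count of molecules keeps -56.2 kcal/mol; the calculation has -53.8 kcal/mol; the two lie 2.4 kcal/mol apart, outside the count's margin of 1.9 kcal/mol. The class's rule on this step: -56.2 kcal/mol plus 2.4 kcal/mol gives -53.8 kcal/mol, which is the computed value to the tenth; the nearer estimate is the class's. On the same geometries the more reliable ωB97M-V/def2-TZVP gives this step an electronic reaction energy of -63.8 kcal/mol.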